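Start with what is drawn in `c1cc([C@H:4]([CH2:5][CH:3]=[CH2:2])[CH:1]=[CH2:7])co1`. C4 is a saturated carbon carrying three groups: a furan ring attached through one of its carbons, a vinyl group C1 and C7, and an allyl chain made of C5, C3 and C2. The six carbons C2, C3, C5, C4, C1 and C7 make up a hexadiene whose two ends can meet. In going to `c1cc(/[CH:4]=[CH:1]\[CH2:7][CH2:2][CH:3]=[CH2:5])co1`, C2-C7 forms and C5-C4 breaks. C3-C5 rises to a double bond and C4-C1 rises to a double bond. C2-C3 drops to a single bond and C1-C7 drops to a single bond. The reacting atoms form a ring of six atoms at the transition state, in a chair shape. As drawn, the furan ring in the product sits next to the C4-C1 double bond, with cis geometry.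

The forecaster reasoned that the new link between ring and alkene would release energy. It reasoned that the cis geometry would take back part of this release. The forecaster expected the ring on C4 to stabilise the carbon that gives up its bond, and it thought that the energy release would bring the barrier down further.

Before any energy, the convention: energies are given in electronic energy at ωB97M-V/def2-TZVP//B3LYP-D3(BJ)/def2-SVP in the gas phase, unless something else is named, and a barrier is counted from the reactant at its lowest located minimum. For the climb to the saddle point the calculation gives a barrier of 38.4 kcal/mol in electronic energy above the reactant at its lowest located minimum at ωB97M-V/def2-TZVP//B3LYP-D3(BJ)/def2-SVP in the gas phase. On that height, the blind forecast of 28.0 kcal/mol for the barrier in electronic energy above the reactant at its lowest located minimum at ωB97M-V/def2-TZVP//B3LYP-D3(BJ)/def2-SVP in the gas phase was 10.4 kcal/mol too low. The blind forecast of -9.0 kcal/mol for the reaction energy in electronic energy between the separate, relaxed molecules of the two sides at ωB97M-V/def2-TZVP//B3LYP-D3(BJ)/def2-SVP in the gas phase was 6.3 kcal/mol too low.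

Now the same saddle point in other kinds of energy. With vibrations included at their ground level, going from electronic energy to electronic energy with zero-point energy at B3LYP-D3(BJ)/def2-SVP in the gas phase moves the barrier, counted from the reactant at its lowest located minimum, by 0.5 kcal/mol, which counts as about the same. One step on, going from electronic energy to enthalpy at B3LYP-D3(BJ)/def2-SVP in the gas phase lowers the barrier, counted from the reactant at its lowest located minimum, by 1.3 kcal/mol. With the entropy term added, going from electronic energy to free energy (harmonic, 1 atm) at B3LYP-D3(BJ)/def2-SVP in the gas phase raises the barrier, counted from the reactant at its lowest located minimum, by 1.3 kcal/mol. The treatment of low modes after Grimme places each vibration's entropy between that of a harmonic oscillator and that of a free rotor, closer to the rotor the softer the vibration is, while zero-point energy and enthalpy stay harmonic. Handled that way, going from electronic energy to free energy (low modes after Grimme, 1 atm) at B3LYP-D3(BJ)/def2-SVP in the gas phase moves the barrier, counted from the reactant at its lowest located minimum, by 0.7 kcal/mol, which counts as about the same. At the other standard state the computed result is a barrier of 39.8 kcal/mol in free energy (harmonic, 1 M) above the reactant at its lowest located minimum at ωB97M-V/def2-TZVP//B3LYP-D3(BJ)/def2-SVP in the gas phase.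

Last, the method used on fixed geometries: with the saddle point and the minima on both sides kept as optimised at B3LYP-D3(BJ)/def2-SVP, the barrier in electronic energy above the reactant at its lowest located minimum in the gas phase comes to 30.6 kcal/mol at B3LYP-D3(BJ)/def2-SVP, 35.7 kcal/mol at M06-2X/6-311+G(d,p), 35.8 kcal/mol at M06-2X/def2-TZVP, 38.5 kcal/mol at ωB97X-D/6-311+G(d,p) and 38.4 kcal/mol at ωB97M-V/def2-TZVP.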